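`C[SiH:3](C)[C@@H:9]1[CH:6]=[CH:5][CH:2]=[C:4]1c1cc(F)cc(F)c1`

The drawing shows a cyclopentadiene ring of five carbons. A dimethylsilyl group sits on C9, a saturated ring carbon that carries a hydrogen. The neighbouring carbon C4 bears a difluorophenyl ring and is part of the double bond C4-C2. The step as drawn is `C[SiH:3](C)[C@@H:9]1[CH:6]=[CH:5][CH:2]=[C:4]1c1cc(F)cc(F)c1>>C[SiH:3](C)[C@:4]1(c2cc(F)cc(F)c2)[CH:9]=[CH:6][CH:5]=[CH:2]1`.

As drawn, from left to right, this step is a [1,5]-sigmatropic shift of a silyl group around a cyclopentadiene ring.

The Si3-C9 bond breaks and the Si3-C4 bond forms. C9-C6 rises to a double bond, and C2-C5 rises to a double bond. C4-C2 drops to a single bond, and C5-C6 drops to a single bond. In the product, C4 bears both the silyl group and the aryl ring.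

The forecaster expected an easy shift because silicon could bridge the two ring carbons and its bond to carbon was long and weak. It reasoned that the aryl group on the receiving carbon would raise the barrier slightly. The forecaster reasoned that the aryl ring would lose its conjugation with the diene. It expected the product to lie above the reactant.

To put numbers on this, unless something else is named, an energy here is an electronic energy at ωB97M-V/def2-TZVP on geometries from B3LYP-D3(BJ)/def2-SVP in the gas phase, and a barrier is counted from the reactant at its lowest located minimum. The climb comes out as a 14.8 kcal/mol barrier in electronic energy above the reactant at its lowest located minimum at ωB97M-V/def2-TZVP//B3LYP-D3(BJ)/def2-SVP in the gas phase. The blind forecast of 15.0 kcal/mol for the barrier in electronic energy above the reactant at its lowest located minimum at ωB97M-V/def2-TZVP//B3LYP-D3(BJ)/def2-SVP in the gas phase was 0.2 kcal/mol too high, which counts as a hit.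

Zero-point energy comes next, with a 14.5 kcal/mol barrier in electronic energy with zero-point energy above the reactant at its lowest located minimum at ωB97M-V/def2-TZVP//B3LYP-D3(BJ)/def2-SVP in the gas phase. Enthalpy comes in with a 14.1 kcal/mol barrier in enthalpy above the reactant at its lowest located minimum at ωB97M-V/def2-TZVP//B3LYP-D3(BJ)/def2-SVP in the gas phase.

The measure that sets the rate of a step counts both heat and disorder on the way up to the saddle point. The harmonic treatment gives a 15.7 kcal/mol barrier in free energy (harmonic, 1 atm) above the reactant at its lowest located minimum at ωB97M-V/def2-TZVP//B3LYP-D3(BJ)/def2-SVP in the gas phase. Going from electronic energy to free energy (harmonic, 1 atm) at B3LYP-D3(BJ)/def2-SVP in the gas phase moves the barrier, counted from the reactant at its lowest located minimum, by 0.9 kcal/mol, which counts as about the same. Treating the low modes after Grimme, the calculation arrives at a 15.3 kcal/mol barrier in free energy (low modes after Grimme, 1 atm) above the reactant at its lowest located minimum at ωB97M-V/def2-TZVP//B3LYP-D3(BJ)/def2-SVP in the gas phase. Changing the standard state gives a 15.7 kcal/mol barrier in free energy (harmonic, 1 M) above the reactant at its lowest located minimum at ωB97M-V/def2-TZVP//B3LYP-D3(BJ)/def2-SVP in the gas phase and a 15.3 kcal/mol barrier in free energy (low modes after Grimme, 1 M) above the reactant at its lowest located minimum at ωB97M-V/def2-TZVP//B3LYP-D3(BJ)/def2-SVP in the gas phase.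

The path has its own starting point, which carries a 14.9 kcal/mol barrier in electronic energy above the minimum at the reactant end of the path at ωB97M-V/def2-TZVP//B3LYP-D3(BJ)/def2-SVP in the gas phase.

Then the step arrives at the product. The path ends with a 5.1 kcal/mol reaction energy in electronic energy between the minima at the two ends of the path at ωB97M-V/def2-TZVP//B3LYP-D3(BJ)/def2-SVP in the gas phase. A second count gives a 7.1 kcal/mol reaction energy in electronic energy between the minima at the two ends of the path at B3LYP-D3(BJ)/def2-SVP in the gas phase. A third count gives a 5.0 kcal/mol reaction energy in electronic energy between the separate, relaxed molecules of the two sides at ωB97M-V/def2-TZVP//B3LYP-D3(BJ)/def2-SVP in the gas phase. The blind forecast of 4.0 kcal/mol for the reaction energy in electronic energy between the separate, relaxed molecules of the two sides at ωB97M-V/def2-TZVP//B3LYP-D3(BJ)/def2-SVP in the gas phase was 1.0 kcal/mol too low, which counts as a hit.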